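`COC[C@]1(O)[C@@]2(CC[C:6]1=[O:2])CC(OC)=C(OC)C2=O.[IrH+:7]1<-2<-3<-4<-5(<-[NH:3](C)CC[O:4]1)<-[c]1(C)[c]5([c]2(C)[c-]4([c]31C)C)C`

Both sides of the step keep the spiro skeleton of five-membered rings, with its methoxymethyl group, its tertiary hydroxyl, its enol ethers and its second ketone, and Ir7 keeps its ring of five carbons with their methyl groups. Let us put the whole step on the board: `COC[C@]1(O)[C@@]2(CC[C:6]1=[O:2])CC(OC)=C(OC)C2=O.[IrH+:7]1<-2<-3<-4<-5(<-[NH:3](C)CC[O:4]1)<-[c]1(C)[c]5([c]2(C)[c-]4([c]31C)C)C>>COC[C@]1(O)[C@@]2(CC[C@@H:6]1[OH:2])CC(OC)=C(OC)C2=O.[Ir+:7]<-1<-2<-3<-45(<-[c]6([c]1([c]4(C)[c]2([c-]63C)C)C)C)[O:4]CC[N:3]5C`. The step is the reduction of a carbonyl group by an iridium hydride and the amine bound beside it. The ketone in question sits at C6, and its oxygen is O2, while Ir7 holds H7, N3 and O4, and N3 carries H3, a methyl group and an ethylene chain that runs to O4. As drawn, C6-H7 and O2-H3 form, and Ir7-H7 and N3-H3 break. The ligands of Ir7 at the start include pentamethylcyclopentadienyl and an amino alkoxide. The charges drawn on the metal and on its ring cancel, and the complex is neutral. OrbMol v2 (a neural network potential) produced both geometries and energies. At the start and at the end the two molecules make up a single complex.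

The forecaster was given the structures, the type of step, the method and a remark on the start, and no number. The forecaster took the hydride on Ir7 to be strongly hydridic, pushed by the electron-rich ring and by the amine and alkoxide donors, and took N3-H3 to be acidified by coordination. It weighed the ketone beside a tertiary carbinol and a quaternary spiro centre: that crowding hindered approach somewhat, while the neighbouring hydroxyl and ether oxygens withdrew electrons and could help hold the substrate in place. The forecaster judged the concerted outer-sphere step to be low when counted from a hydrogen-bonded encounter minimum in which N3-H3 already touched O2. It pictured the hydride moving first and the proton lagging, with N3-H3 stabilising the developing alkoxide at O2, and it therefore placed H7 about midway, with the metal contact moderately stretched and the new carbon contact still long. On energy, it credited the conversion of ketone to alcohol and, mistakenly, an easing of ring strain as C6 became tetrahedral (in a cyclopentanone that change adds eclipsing strain). Against that it set an electron-poor amido metal, only partly relieved by nitrogen and alkoxide donation, and an alcohol hydrogen-bonded to the basic N3 that recovered some energy, and it let these roughly cancel, leaving the step slightly uphill.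

Now we turn to what the calculation found. How far does the hydride travel? Ir7-H7 is 1.59 Å before the step and 1.90 Å in the transition state. On Ir7-H7 in the transition state the forecaster gave 1.75 Å, which is 0.15 Å too short. C6-H7 is 1.22 Å in the transition structure and 1.09 Å after the step. The guess for C6-H7 in the transition state, 1.55 Å, came out 0.33 Å too long. The hydride still bridges metal and carbon at the transition state, nearer to carbon, while the proton is on the move. Next we follow the proton. N3-H3 is 1.02 Å before the step and 1.11 Å in the transition structure. After the step O2-H3 measures 0.98 Å. No length is given for O2-H3 in the transition structure, where the method is less certain. The carbonyl becomes a carbinol along the way. O2-C6 is 1.20 Å before the step, 1.32 Å at the transition state and 1.41 Å after the step. We sketch the geometry of the transfer next. The angle Ir7-H7-C6 measures 153° at the saddle point, and at the saddle point the angle N3-H3-O2 comes to 166°. The chelate on the metal answers in its turn. At the transition state Ir7-N3 reads 2.11 Å; it is 2.15 Å before the step and 1.96 Å after the step. Ir7-O4 is 2.08 Å before the step, 2.01 Å at the saddle point and 1.97 Å after the step. OrbMol v2 imitates ωB97M-V/def2-TZVPD, and a small network taught at that level on similar steps corrected the electronic energies. Now we write the energies on the board. The measure is gas-phase electronic energy, from the first minimum. We read an activation barrier of 13.2 kcal/mol for this step. Only one starting conformer and arrangement of the partners was followed. The forecast of 9.0 kcal/mol for the barrier was 4.2 kcal/mol too low. Electronic energies contain no zero-point energy, and a hydrogen moves in this step. The end lies 5.5 kcal/mol below the start. The guess for end minus start, 1.0 kcal/mol, proved 6.5 kcal/mol too high.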